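Notes to self, on this step: `c1c(CN2C(=O)[C@H](CC2=O)C[N:9](CCC[CH2:6][Br:3])Cc2ccccc2)cccc1>>C([N+:9]1(CCC[CH2:6]1)Cc1ccccc1)[C@H]1CC(=O)N(Cc2ccccc2)C1=O.[Br-:3]`.

The forecaster's first thought on seeing these structures: a neutral molecule would have to separate into opposite charges in the gas phase, with nothing there to stabilise the ion pair.

As drawn, the step is a cyclisation in which an amine expels bromide from its own chain.

In the reactant N9 is a neutral tertiary amine nitrogen bearing a benzyl group, a methylene link to the imide ring and a four-carbon chain whose terminal carbon C6 carries Br3. N9-C6 forms and C6-Br3 breaks. The product carries a new five-membered ring, and bromide leaves as the anion.

Back to the forecaster's reasoning. The forecaster judged C6 an open primary centre and bromide a good leaving group. It reasoned that the nearby imide should slightly reduce the nucleophilicity of N9. The forecaster thought the tether would pre-organise the reaction. It thought ring closure to five members favourable, but the short chain would bend the nitrogen, carbon and bromine arrangement away from linear at some cost in energy. The forecaster expected the departing bromide to gain electrostatic stabilisation from polarised hydrogens around the forming ammonium centre. From these competing terms the forecaster inferred one figure for the barrier. The forecaster reasoned that charge separation in the gas phase would demand a strong stretch of C6-Br3 at the transition state. It expected N9-C6 to be fairly short there, though the ring constraint should keep it from getting too short.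

Now for the calculation.

Both geometries and energies were taken from a neural network potential, OrbMol v2.

Counting starts at the path's first minimum, in gas-phase electronic energy.

Energy question: this step has a 27.0 kcal/mol barrier. The path began from a single initial conformer.

The blind forecast of 23.0 kcal/mol for the barrier proved 4.0 kcal/mol too low.

For the overall energy of the step, the computation returns a -4.5 kcal/mol reaction energy, between the minima at either end, the products staying together as an ion pair.

Next, the geometry. GFN2-xTB supplied the Wiberg bond orders.

The two bonds carry an N9-C6 bond order of 0.35 in the transition state and a C6-Br3 bond order of 0.52.

For the forming bond, the optimised structures have an N9-C6 separation of 1.51 Å at the product end and N9-C6 at 2.00 Å at the saddle point.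

The forecast of 2.05 Å for N9-C6 came out 0.05 Å too long.

For the breaking bond, the geometries give C6-Br3 of length 1.95 Å at the reactant end of the path and C6-Br3 at 2.54 Å in the transition state.

The forecast of 2.55 Å for C6-Br3 turned out 0.01 Å too long. The potential approximates ωB97M-V in def2-TZVPD.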